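The groups next to the metal come first when you ask what this step does: `[Rh+2:4]<-1<-2<-3<-4(<-[c]5(C)[c]1([c]4([c]2([c-]35C)C)C)C)(<-[n:5]1c2c(c(nc1-c1[cH:3]cncc1)NCc1ccccc1)scc2)[O:6]C(C)=[O:2]>>[Rh+2:4]<-1<-2<-3<-4<-5([c:3]6c(-c7nc(c8c([n:5]75)ccs8)NCc5ccccc5)ccnc6)(<-[O:6]=C(C)[OH:2])<-[c]5(C)[c]4([c]3([c-]1([c]52C)C)C)C`. At the start Rh4 bears pentamethylcyclopentadienyl and acetate. The third holder is N5, which lies in a six-membered ring with two nitrogens, fused to a five-membered ring with sulfur. That ring system also bears a benzylamino group and a pyridine ring, and on the pyridine ring sits C3 with its H3. O6 is the acetate oxygen on the metal, and O2 is its free partner. The change drawn is a metalation of an aromatic carbon by rhodium, with the proton passed to a bound carboxylate. As drawn, Rh4-C3 and H3-O2 form, and C3-H3 breaks. The new bond closes a five-membered ring through Rh4, N5, two carbons and C3. OrbMol v2 (a neural network potential) gave the coordinates and energies.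

Now for what the drawing leaves open. How far does C3 sit from the metal before anything happens? At the start C3 is within reach of Rh4, a contact that is not drawn, and Rh4-C3 is 2.60 Å in the starting form, 2.22 Å at the top of the barrier and 2.04 Å in the final form. Who holds the hydrogen at the top of the climb? C3-H3 is 1.10 Å in the starting form and 1.33 Å at the top of the barrier. H3-O2 is 1.32 Å at the top of the barrier and 0.99 Å in the final form. Does that hydrogen travel along a straight path between its two partners? The angle C3-H3-O2 is 166° at the top of the barrier. Does O6 keep its hold while O2 takes the hydrogen? At the top of the barrier Rh4-O6 comes to 2.10 Å; it is 2.04 Å in the starting form and 2.17 Å in the final form, and at the top of the barrier the angle O6-Rh4-C3 comes to 102°. What does the nitrogen do meanwhile? Rh4-N5 runs from 2.12 Å in the starting form to 2.10 Å at the top of the barrier and to 2.10 Å in the final form, and at the top of the barrier the angle N5-Rh4-C3 is 76°, in the final form 78°.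

How much does all this cost? OrbMol v2 approximates ωB97M-V/def2-TZVPD, and a small network trained at this level on like steps corrected the electronic energies. The whole holds a single positive charge overall, and the counterion was left out. The scale is gas-phase electronic energy, from the starting form. The step passes over an activation barrier of 6.6 kcal/mol. One initial conformer stands behind the barrier. The second minimum sits 7.6 kcal/mol below the first. The final form then faces an activation barrier of 14.2 kcal/mol for the way back. Keep two cautions beside these energies. Zero-point energy is not part of the electronic energies, and a hydrogen moves in this step. Opening the carboxylate chelate comes before this step and is not in the barrier.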